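`[N-:2]=[N+:5]=[O:7].COC(=O)[C:8](OC(C)=O)=[CH2:4]`

Bonds O7-C8 and N2-C4 are the ones to look for in this reaction: `[N-:2]=[N+:5]=[O:7].COC(=O)[C:8](OC(C)=O)=[CH2:4]>>COC(=O)[C@:8]1(OC(C)=O)[O:7][N:5]=[N:2][CH2:4]1`. As drawn, from left to right, this step is a 1,3-dipolar cycloaddition of nitrous oxide to an alkene.

On the left stands `[N-:2]=[N+:5]=[O:7]`, a chain of three atoms, N2, N5 and O7, drawn with a double bond on each side of N5. N5 carries the formal positive charge and the end nitrogen N2 the formal negative one. Its partner, `[CH2:4]=[C:8](OC(C)=O)C(=O)OC`, is an alkene with C8 and C4 at its double bond. C4 is a methylene end, with two hydrogens. C8 carries the two substituents, an acetoxy group attached through its oxygen and a methyl ester attached through its carbonyl carbon. On the right stands one molecule, `COC(=O)[C@@:8]1(OC(C)=O)[CH2:4][N:2]=[N:5][O:7]1`, a five-membered ring of O7, N5, N2, C4 and C8. The new bond O7-C8 joins the oxygen end of the chain to the substituted alkene carbon, and the new bond N2-C4 joins the nitrogen end to the methylene carbon. O7-N5 drops to a single bond. C8-C4 drops to a single bond. The two formal charges of the chain are gone in the drawing of the product. C8 is a stereocentre there, and the product is drawn as one mirror form.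

The class is one in which two molecules become one; geometries, harmonic frequencies and energies are all computed at B3LYP-D3(BJ)/def2-SVP in the gas phase; a reaction energy here is the product side's energy less the reactant side's, taken between the separate, relaxed molecules of the two sides; each species counts as an ideal gas at 1 atm, 298.15 K. In electronic energy the reaction energy is -9.3 kcal/mol, in free energy 5.0 kcal/mol: this step's correction comes to +14.3 kcal/mol. +12.9 kcal/mol is the entropy term by itself: two freely moving molecules have become one, which trades translation and rotation for vibration; beside the entropy term stands +1.4 kcal/mol of zero-point energy and thermal enthalpy. Whatever the class, over 22,021 computed steps in which two molecules become one, the largest with 28 non-hydrogen atoms, the corrections have their median at +18.1 kcal/mol; +16.1 kcal/mol to +19.7 kcal/mol holds four in five; so a step of no known class is estimated by its electronic reaction energy plus 18.1 kcal/mol, with 2.0 kcal/mol as the margin. That count is mostly of cycloadditions, though, and a whole class of any kind can lie outside its margin, often at about 15 kcal/mol. Counting this class alone, 152 steps give a median correction of +14.3 kcal/mol, four in five between +13.6 kcal/mol and +15.3 kcal/mol; this step's own correction lies inside that range. To estimate the reaction energy in free energy of a further step of this class, add 14.3 kcal/mol to its electronic reaction energy and allow 1.0 kcal/mol, as far as that range reaches from the median; what the margin covers is the correction's spread, not the error of a reaction energy. Worked on this step, the rule by the count of molecules gives 8.8 kcal/mol; computed: 5.0 kcal/mol; 3.8 kcal/mol apart, outside the count's margin of 2.0 kcal/mol. With the class's median, -9.3 kcal/mol plus 14.3 kcal/mol, the estimate for this step, 5.0 kcal/mol, meets the computed value to the tenth; of the two the class's rule lands nearer.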